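`CC(=O)[C:8]#[N+:7][N-:1]C.C[C:9](C)=[CH2:6]`

Five atoms make up the ring to watch in this step: C8, N7 and N1 from the one partner, C6 and C9 from the other. I start from the drawing: `CC(=O)[C:8]#[N+:7][N-:1]C.C[C:9](C)=[CH2:6]>>CC(=O)[C:8]1=[N:7][N:1](C)[C:9](C)(C)[CH2:6]1`.

The step drawn here, read from left to right, is a 1,3-dipolar cycloaddition of a nitrile imine to an alkene.

Take the two partners in turn. In `C[N-:1][N+:7]#[C:8]C(C)=O` a three-atom chain runs from C8, which carries the acetyl group, through N7, which bears the formal plus charge, to N1, which bears the formal minus charge and a methyl group. In `[CH2:6]=[C:9](C)C` the double bond joins C6, a bare methylene end, to C9, which carries two methyl groups. Compare the two sides of the arrow and the new connections can be read straight off: C8 goes to C6, and N1 goes to C9. So two bonds form, C8-C6 and N1-C9. C6-C9 drops to a single bond, and C8-N7, drawn as a triple bond on the left, is drawn as a double bond in `CC(=O)[C:8]1=[N:7][N:1](C)[C:9](C)(C)[CH2:6]1`. That product keeps the acetyl group on C8, the methyl group on N1 and both methyl groups on C9, with the methylene carbon C6 now between C8 and C9.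

Now to the calculation. Here the level is B3LYP-D3(BJ)/def2-SVP in the gas phase, energies are told in electronic energy and a barrier is measured from the complex of the two partners, save where something else is named. By bond order is meant the Wiberg bond order in the IAO basis.

Where does the transition state lie? The transition state lies at 16% of the stretch of the path in which the bonds change. The atoms to look at are C8 and C6, then N1 and C9. 16% of the way along the stretch of the path in which the bonds change, the electronic energy at B3LYP-D3(BJ)/def2-SVP in the gas phase lies 7.5 kcal/mol above the complex of the two partners; C8-C6 measures 2.22 Å (bond order 0.25), N1-C9 measures 2.89 Å (0.08). How high is the climb? In the calculation the step has a barrier that comes to 7.5 kcal/mol in electronic energy above the complex of the two partners at B3LYP-D3(BJ)/def2-SVP in the gas phase. Beside it stands a barrier that comes to 9.9 kcal/mol in electronic energy above the complex of the two partners at ωB97M-V/def2-TZVP//B3LYP-D3(BJ)/def2-SVP in the gas phase. Is the transition state early or late? Early or late is judged here by the bond orders: on average the two forming bonds have come 16% of their way at the transition state (early under 40%, late over 60%), which makes it early; the place on the way, in per cent of the stretch, is a second measure.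

Which of the two new bonds has come further at the transition state? At the transition state, C8-C6 is further along than N1-C9. Do they change together or one after the other? Along the path N1-C9 lags behind C8-C6. How far apart do they run? C8-C6 has made half of its change by 27% of the stretch of the path in which the bonds change, and N1-C9 has made half of its change by 67% of that stretch. Along the path the bonds change in one stage.

The atoms to look at once more are N1 and C9, and C8 and C6. 98% of the way along the stretch of the path in which the bonds change, the electronic energy at B3LYP-D3(BJ)/def2-SVP in the gas phase lies 43.4 kcal/mol below the complex of the two partners; C8-C6 measures 1.50 Å (bond order 0.99), N1-C9 measures 1.69 Å (0.83). From the point at 98% of that stretch the energy has 18.8 kcal/mol yet to fall to the minimum at the product end of the path. The step as a whole comes with a reaction energy of -62.2 kcal/mol in electronic energy between the minima at the two ends of the path at B3LYP-D3(BJ)/def2-SVP in the gas phase.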